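`CC[C@@:2]1(c2ccccc2F)[CH2:4][C:9](=O)[O:7]1`

Look first at the lactone as drawn. It holds a four-membered ring. C2 carries an ethyl group and an ortho-fluorophenyl group, and it is also bonded to the ring oxygen O7 and to the methylene carbon C4. C4 is joined to the carbonyl carbon C9, and C9 is joined to O7. Here is the whole step: `CC[C@@:2]1(c2ccccc2F)[CH2:4][C:9](=O)[O:7]1>>CC[C:2](c1ccccc1F)=[CH2:4].O=[C:9]=[O:7]`. As drawn, from left to right, this step is a loss of carbon dioxide from a beta-lactone ([2+2] cycloreversion to an alkene). You can read the changes straight off the drawing. C4-C9 and C2-O7 break. C4-C2 rises to a double bond in the alkene, and O7-C9 rises to a double bond in carbon dioxide.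

What would you guess from the structures alone? The forecaster reasoned that the stability of carbon dioxide should put the products below the lactone. The forecaster pictured C2-O7 stretching ahead of C4-C9. Positive charge should then build on C2. The forecaster expected the aryl ring and the ethyl group to stabilise that charge. The ortho fluorine should only mildly reduce this help. The forecaster concluded that such a polarised path would lower the barrier against an unsubstituted lactone.

So how high is the climb? Unless something else is named, an energy here is an electronic energy at ωB97M-V/def2-TZVP on geometries from B3LYP-D3(BJ)/def2-SVP in the gas phase, and a barrier is counted from the reactant at its lowest located minimum. For the saddle point of this step, the calculation gives a barrier in electronic energy above the reactant at its lowest located minimum at ωB97M-V/def2-TZVP//B3LYP-D3(BJ)/def2-SVP in the gas phase that comes to 40.7 kcal/mol. Concerning that height, the blind forecast of 35.0 kcal/mol for the barrier in electronic energy above the reactant at its lowest located minimum at ωB97M-V/def2-TZVP//B3LYP-D3(BJ)/def2-SVP in the gas phase was 5.7 kcal/mol too low.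

Where else could you start the count? The path's own end gives you a barrier in electronic energy above the minimum at the reactant end of the path at ωB97M-V/def2-TZVP//B3LYP-D3(BJ)/def2-SVP in the gas phase that comes to 39.7 kcal/mol.

Now keep the geometries and change the method. On the geometries optimised at B3LYP-D3(BJ)/def2-SVP, the saddle point's and those of the minima on both sides, the barrier in electronic energy above the reactant at its lowest located minimum in the gas phase comes to 35.1 kcal/mol at B3LYP-D3(BJ)/def2-SVP, 31.1 kcal/mol at B3LYP-D3(BJ)/def2-TZVP, 40.9 kcal/mol at M06-2X/6-311+G(d,p), 41.1 kcal/mol at M06-2X/def2-TZVP and 40.7 kcal/mol at ωB97M-V/def2-TZVP. What does each change amount to? Set against B3LYP-D3(BJ)/def2-SVP, B3LYP-D3(BJ)/def2-TZVP//B3LYP-D3(BJ)/def2-SVP lowers the barrier, counted from the reactant at its lowest located minimum, by 3.9 kcal/mol, both in electronic energy in the gas phase. Next, set against B3LYP-D3(BJ)/def2-SVP, M06-2X/6-311+G(d,p)//B3LYP-D3(BJ)/def2-SVP raises the barrier, counted from the reactant at its lowest located minimum, by 5.8 kcal/mol, both in electronic energy in the gas phase. In the same way, set against B3LYP-D3(BJ)/def2-SVP, M06-2X/def2-TZVP//B3LYP-D3(BJ)/def2-SVP raises the barrier, counted from the reactant at its lowest located minimum, by 6.0 kcal/mol, both in electronic energy in the gas phase.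

And where does the step lead? The step ends with a reaction energy in electronic energy between the minima at the two ends of the path at ωB97M-V/def2-TZVP//B3LYP-D3(BJ)/def2-SVP in the gas phase that comes to -9.1 kcal/mol. The path carries a reaction energy in electronic energy between the minima at the two ends of the path at B3LYP-D3(BJ)/def2-SVP in the gas phase that comes to -11.7 kcal/mol. The step yields a reaction energy in electronic energy between the separate, relaxed molecules of the two sides at ωB97M-V/def2-TZVP//B3LYP-D3(BJ)/def2-SVP in the gas phase that comes to -5.0 kcal/mol. The blind forecast of -20.0 kcal/mol for the reaction energy in electronic energy between the separate, relaxed molecules of the two sides at ωB97M-V/def2-TZVP//B3LYP-D3(BJ)/def2-SVP in the gas phase was 15.0 kcal/mol too low.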